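Bonds to make and break in `C/[C:1](=[CH:9]\N)[CH2:7][OH:2]>>C[C:1]([CH:9](N)[OH:2])=[CH2:7]`: C9-O2 forms and C7-O2 breaks. C1-C9 drops to a single bond, and C7-C1 rises to a double bond. Reading the drawing, the oxygen with its hydrogen leaves the methylene carbon C7 and lands on C9, the carbon that carries the amino group. The methyl group stays on C1 on both sides. C1 is the middle of the chain C7, C1, C9, and the double bond moves from its C9 side to its C7 side. So the product has the amino and hydroxyl groups on one carbon, C9, and a methylene end at C7. At the transition state the reacting atoms form a ring of four atoms.

The saddle point and the minima on both sides were optimised at B3LYP-D3(BJ)/def2-SVP in the gas phase; every other level here is a single point on those geometries. What does this hydroxyl shift cost at each level? What separates its two ends? How far apart do the levels put these numbers, and in which direction?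

Energies are given in electronic energy at B3LYP-D3(BJ)/def2-SVP in the gas phase, unless something else is named, and a barrier is counted from the minimum at the reactant end of the path. This hydroxyl shift carries a barrier of 58.5 kcal/mol in electronic energy above the minimum at the reactant end of the path at B3LYP-D3(BJ)/def2-SVP in the gas phase. Next comes the level whose name lacks the dispersion term. There the hydroxyl shift carries a barrier of 59.4 kcal/mol in electronic energy above the minimum at the reactant end of the path at B3LYP/def2-SVP//B3LYP-D3(BJ)/def2-SVP in the gas phase. Last comes the level with a different functional and a different basis set. For that one the calculation has a barrier of 57.3 kcal/mol in electronic energy above the minimum at the reactant end of the path at ωB97M-V/def2-TZVP//B3LYP-D3(BJ)/def2-SVP in the gas phase.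

Now the two ends of the path, the reactant with its hydroxyl group on C7 and the product with it on C9. Reactant to product, the step shows a reaction energy in electronic energy between the minima at the two ends of the path at B3LYP-D3(BJ)/def2-SVP in the gas phase that comes to 0.2 kcal/mol. Next stands a reaction energy in electronic energy between the minima at the two ends of the path at B3LYP/def2-SVP//B3LYP-D3(BJ)/def2-SVP in the gas phase that comes to 0.7 kcal/mol. Last stands a reaction energy in electronic energy between the minima at the two ends of the path at ωB97M-V/def2-TZVP//B3LYP-D3(BJ)/def2-SVP in the gas phase that comes to -1.5 kcal/mol.

Now the gaps in the barrier against the geometry's own level, in the order used so far. The dispersion term comes up for its own entry. At B3LYP-D3(BJ)/def2-SVP, in electronic energy, the D3(BJ) dispersion term moves the barrier, counted from the minimum at the reactant end of the path, by 0.9 kcal/mol, which counts as about the same. Then the remaining level on my list. Going from B3LYP-D3(BJ)/def2-SVP to ωB97M-V/def2-TZVP//B3LYP-D3(BJ)/def2-SVP, in electronic energy in the gas phase, lowers the barrier, counted from the minimum at the reactant end of the path, by 1.1 kcal/mol.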